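`C[Si](C)(C)[C-:1]([CH:6]=[CH2:7])[N+:9](C)=[CH2:5]>>C[Si](C)(C)[C:1]1=[CH:6][CH2:7][CH2:5][N:9]1C` and `C[N+:9]([C-:1](c1cccc([N+](=O)[O-])c1)[CH:6]=[CH2:7])=[CH2:5]>>C[N:9]1[C:1](c2cccc([N+](=O)[O-])c2)=[CH:6][CH2:7][CH2:5]1`. Taken from left to right as drawn, the one reaction is a 1,5-electrocyclisation of a C-vinyl azomethine ylide and so is the other. The single change between the two structures is the group on C1: the trimethylsilyl member carries a trimethylsilyl group there, bound through silicon, and the 3-nitrophenyl member carries a benzene ring, bound through a ring carbon, with a nitro group at the meta position. On the left-hand side of each reaction stands an open-chain azomethine ylide with two formal charges, negative on C1 and positive on N9. C1 is bonded to N9 and to C6, N9 is double-bonded to the methylene carbon C5, and C6 is double-bonded to the terminal carbon C7. On the right-hand side stands a neutral five-membered ring of N9, C1, C6, C7 and C5. The right-hand side has a new bond that the left-hand side lacks: C5-C7 forms and closes the ring. C1-C6 rises to a double bond. N9-C5 drops to a single bond, C6-C7 drops to a single bond, and the two formal charges are gone. In both members the varied group stands directly on C1, an atom whose bonds change, on each side of the reaction. C1 is next to N9 and C6, and C5 and C7 each lie two bonds from C1. On the right-hand side the group is a substituent on the five-membered ring. The nitro group of the 3-nitrophenyl member lies four bonds from C1. Reactants and products keep their gas-phase structures, and the solvent model is applied to these in a single-point calculation; either member's reaction energy is a difference between the reactant and the product, each at its lowest located minimum: right-hand side less left-hand side; two reaction energies within 1.0 kcal/mol of each other are too close to call; otherwise the more negative one is named as the lower; the level B3LYP-D3(BJ)/def2-SVP and electronic energy are common to the four reaction energies. For the reaction energy in the gas phase the calculation returns -41.0 kcal/mol for the trimethylsilyl member and -37.5 kcal/mol for the 3-nitrophenyl member, so that the trimethylsilyl member lies 3.5 kcal/mol lower. In a conductor-like polarizable continuum model of toluene the reaction energy of the trimethylsilyl member is -39.7 kcal/mol and that of the 3-nitrophenyl member -36.7 kcal/mol: the trimethylsilyl member is lower in reaction energy by 3.0 kcal/mol. The difference, the 3-nitrophenyl member's reaction energy less the trimethylsilyl member's, is itself a reaction energy: that of a formal exchange, the 3-nitrophenyl member's reaction run forwards and the trimethylsilyl member's run backwards. The shifts from the gas phase to the conductor-like model of toluene are +1.3 kcal/mol (the trimethylsilyl member) and +0.8 kcal/mol (the 3-nitrophenyl member); the difference was +3.5 kcal/mol and becomes +3.0 kcal/mol: a change of 0.5 kcal/mol. For this class the count runs over 122 pairs, which draw on 78 reactions: signs aside, the median is 0.9 kcal/mol for a reaction energy's shift and 0.4 kcal/mol for a difference's change, and 0.7 kcal/mol bounds the change in eight pairs out of ten; a lower member can be named in the gas phase in 107 pairs: in the conductor-like model of toluene the same member is lower in 100, the other in none, and the call is too close in 7; that count includes this pair. For one more pair from the class, estimate the difference in the conductor-like model of toluene by the one in the gas phase; eight times out of ten the two lie within 0.7 kcal/mol; in 100 of the 107 ranked pairs the lower member stays the same; single reaction energies are shifted at least twice as much, 0.9 kcal/mol against 0.4 kcal/mol in the median; the accuracy of the continuum model is not what these counts test. For this pair the rule is off by 0.5 kcal/mol, a miss within the 0.7 kcal/mol that covers eight pairs in ten; in the gas phase as in the conductor-like model of toluene, the lower reaction energy belongs to the trimethylsilyl member.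

How often such an estimate holds was counted on some computed cases of the class; for further cases it may hold less often.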